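What has to happen to the atoms in `FC(F)(F)c1ccc(C2([S@@H+:6][SiH2-:5])CC2)cc1>>FC(F)(F)c1ccc(C2([S:6][SiH3:5])CC2)cc1`, and how high is the barrier of this step?

Si5-H6 has to be made and S6-H6 has to be broken. As drawn, from left to right, this step is a shift of a hydrogen from sulfur to silicon in the Lewis adduct of a silylene with a single thiol molecule, the second half of the insertion into the S-H bond, computed in the gas phase. Let us read the reactant atom by atom. S6 carries the positive formal charge and has three bonds: one to H6, one to Si5 and one to a carbon of a cyclopropane ring. Si5 carries the negative formal charge; besides its bond to S6 it bears two hydrogens, and those two are unlabelled in the drawing. The two opposite formal charges stand on neighbouring atoms. The carbon bound to S6 belongs to the three-membered ring, its other two ring members are methylene groups, and its fourth bond goes to a benzene ring. That benzene ring bears a trifluoromethyl group para to the cyclopropane ring. H6 is bound to S6, and S6 is bound to Si5, so the new partner of this hydrogen is a direct neighbour of its old one. In the product `FC(F)(F)c1ccc(C2([S:6][SiH3:5])CC2)cc1`, Si5-H6 is the new bond: Si5 now bears three hydrogens, the former H6 among them, along with its bond to S6. S6 now bears two bonds, one to Si5 and one to the ring carbon, and both atoms are neutral as drawn.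

Harmonic frequencies, geometries and energies all come from B3LYP-D3(BJ)/def2-SVP; an ideal gas, 1 atm, 298.15 K; both barriers are heights above the reactant at its lowest located minimum; throughout this class one molecule passes through the saddle point. A Gibbs free energy of activation adds to the electronic barrier the changes in zero-point energy, thermal enthalpy and, times minus the temperature, entropy. For this step the calculation gives 15.3 kcal/mol in electronic energy and 12.5 kcal/mol in free energy: its correction is -2.8 kcal/mol. A lone molecule gives up neither its translation nor much of its rotation on the way up, so the entropy term stays small: -0.2 kcal/mol. A median correction of -2.2 kcal/mol comes from 141 counted steps of the class; the range -2.8 kcal/mol to -1.7 kcal/mol covers four of five; the step told here lies at the lower end of that range. With 2.2 kcal/mol taken off, the electronic barrier met the barrier in free energy within 0.6 kcal/mol in at least four of five counted steps; the same serves for a further step of the class. On this step the rule predicts 13.1 kcal/mol, the calculation finds 12.5 kcal/mol, 0.6 kcal/mol away, inside the margin.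

How often such an estimate holds was counted on some computed cases of the class; for further cases it may hold less often.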